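Start with what sits where in `COC(=O)O[c:3]1cc[c:5]([O:4][CH2:7][CH:2]=[CH2:1])[cH:10][cH:8]1>>COC(=O)O[C:3]1=[CH:8][C@@H:10]([CH2:1][CH:2]=[CH2:7])[C:5](=[O:4])C=C1`. The ring carbon C5 carries the ether oxygen O4, and O4 carries the allyl group through its methylene end C7. C2 is the middle carbon of that group, and C1 is its terminal alkene carbon. Next to C5 stands C10, a ring carbon bearing one hydrogen, and C8 is the next ring carbon along. The methyl carbonate group sits on C3, across the ring from C5. As drawn, C10-C1 forms and O4-C7 breaks. C5-O4 rises to a double bond, which gives the ring ketone of the product. In the allyl part, C7-C2 rises to a double bond and C2-C1 drops to a single bond.

As drawn, from left to right, this step is a Claisen-type [3,3]-sigmatropic rearrangement of an allyl vinyl or allyl aryl ether, sulfide or amine.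

The forecaster expected the loss of the benzene ring to make the step uphill and to put the barrier above that of a simple aliphatic allyl vinyl ether. The forecaster thought the boat arrangement would add to that barrier. The methyl carbonate group was thought to be too remote to change the barrier by more than a little. The forecaster reasoned that O4-C7 would be much stretched at the transition state while C10-C1 would still be long. The forecaster argued that the ring carbon would have to pyramidalize before it could bind, so O4-C7 should change earlier. An uphill step should push the transition state toward the product side, but the forecaster judged it central with the carbon-carbon bond still unfinished. A single saddle should carry all the bond changes, so the path would run in one stage.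

Now for the path itself. What follows is electronic energy at B3LYP-D3(BJ)/def2-SVP in the gas phase, with each barrier counted from the minimum at the reactant end of the path, wherever nothing else is named. This step's numbers are for its boat transition state, which lies above the chair. The bond orders are of Wiberg's kind, in the IAO basis. The two bonds to watch are C10-C1 and O4-C7.

The point at 50% of the stretch of the path in which the bonds change has an electronic energy at B3LYP-D3(BJ)/def2-SVP in the gas phase of 36.0 kcal/mol above the minimum at the reactant end of the path, with 2.34 Å for C10-C1 (bond order 0.27), 2.18 Å for O4-C7 (0.29).

Where does the transition state lie? The transition state lies at 55% of the stretch of the path in which the bonds change. The blind forecast that the transition state would be central holds: judged by how far the bond changes have come at the transition state, 55% on average (under 40% early, over 60% late), the transition state is central; the per cent of the stretch says where it lies on the way, which is another measure.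

The climb comes out as a barrier that comes to 43.4 kcal/mol above the minimum at the reactant end of the path, in electronic energy at ωB97M-V/def2-TZVP//B3LYP-D3(BJ)/def2-SVP in the gas phase, set beside a barrier that comes to 36.2 kcal/mol above the minimum at the reactant end of the path, in electronic energy at B3LYP-D3(BJ)/def2-SVP in the gas phase. The blind forecast of 37.0 kcal/mol for the barrier in electronic energy above the minimum at the reactant end of the path at B3LYP-D3(BJ)/def2-SVP in the gas phase came out 0.8 kcal/mol too high, which counts as a hit.

Do the two bonds change together or one after the other? The blind forecast that O4-C7 would change before C10-C1 along the path holds: along the path C10-C1 lags behind O4-C7. O4-C7 has made half of its change by 35% of the stretch of the path in which the bonds change, and C10-C1 has made half of its change by 66% of that stretch. As for the form of the whole path, the blind forecast that the path would run in one stage holds: along the path the bonds change in one stage.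

Look again at C10-C1 and O4-C7, the two bonds in question. The point at 75% of the stretch of the path in which the bonds change has an electronic energy at B3LYP-D3(BJ)/def2-SVP in the gas phase of 33.0 kcal/mol above the minimum at the reactant end of the path, with 2.01 Å for C10-C1 (bond order 0.60), 2.43 Å for O4-C7 (0.09).

The path goes on beyond the point at 75% of that stretch: the energy there is still 21.6 kcal/mol above the minimum at the product end of the path.

The step has a reaction energy of 11.4 kcal/mol between the minima at the two ends of the path, in electronic energy at B3LYP-D3(BJ)/def2-SVP in the gas phase.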